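Let us start at the board with the atoms that react and whatever sits on them or next to them. The pentafluorophenyl member is drawn as `Br[C:6]([CH:7]=[CH2:9])=[CH2:3].Fc1c(F)c(F)c(C[CH:2]=[O:8])c(F)c1F>>Fc1c(F)c(F)c(C[C@H:2]2[CH2:9][CH:7]=[C:6](Br)[CH2:3][O:8]2)c(F)c1F`. The diene `[CH2:9]=[CH:7][C:6](=[CH2:3])Br` has bromine on C6, and C6 is joined to C3 and to C7. C3 and C9 are the two methylene ends of the diene, and C7 bears one hydrogen. In the aldehyde `[O:8]=[CH:2]Cc1c(F)c(F)c(F)c(F)c1F`, C2 is double-bonded to O8 and bears one hydrogen and a methylene carbon, and that methylene carbon carries the pentafluorophenyl ring.

Now we write the other three aldehydes under the first: `[O:8]=[CH:2]Cc1ncco1` for the oxazol-2-yl member, `[O:8]=[CH:2]CF` for the fluoro member and `CCOC[CH:2]=[O:8]` for the ethoxy member. The diene is the same in all of them, and the labels on the reacting atoms are the same as well. In each aldehyde, C2 has that one hydrogen and that one methylene carbon. What varies stands on the methylene carbon, two bonds away from C2, and it is attached to none of C9, C3 or O8.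

The drawings sort the four into two pairs. In the pentafluorophenyl and oxazol-2-yl members, a ring carbon is bonded to the methylene carbon. In the first of these, that ring carbon has two neighbours that each bear fluorine. In the second, it stands between the ring nitrogen and the ring oxygen. In the fluoro and ethoxy members, the methylene carbon is bonded to a single fluorine or to the oxygen of the ethoxy group.

What do all four share? C9-C2 forms and C3-O8 forms. The new ring closes through C2, C9, C7, C6, C3 and O8, and bromine stays on C6. As drawn, C2-O8 drops to a single bond, C7-C6 rises to a double bond, and C9-C7 and C6-C3 each drop to a single bond. At the transition state the reacting atoms form a ring of six atoms in each member.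

That leaves our open questions. How high is the climb for each member? Do the two pairs we have sorted stand apart? Which other quantity changes from member to member along with the barrier?

We need energies now, and we settle their convention once: the setting, unless another is named: electronic energy, ωB97M-V/def2-TZVP//B3LYP-D3(BJ)/def2-SVP, the gas phase, with a barrier measured from the separated molecules. For the two ring-bearing members, the calculation finds that the barrier in electronic energy above the separated molecules at ωB97M-V/def2-TZVP//B3LYP-D3(BJ)/def2-SVP in the gas phase for the pentafluorophenyl member, 23.7 kcal/mol, and that for the oxazol-2-yl member, 24.7 kcal/mol, are about the same. Turning to the ethoxy and fluoro members, the barrier in electronic energy above the separated molecules at ωB97M-V/def2-TZVP//B3LYP-D3(BJ)/def2-SVP in the gas phase for the ethoxy member, 24.5 kcal/mol, is higher than that for the fluoro member, 23.3 kcal/mol. On the board, the whole spread comes to a range of 1.4 kcal/mol between the lowest and the highest value of the barrier in electronic energy above the separated molecules at ωB97M-V/def2-TZVP//B3LYP-D3(BJ)/def2-SVP in the gas phase in the series. Beside it we note a range of 1.8 kcal/mol between the lowest and the highest value of the barrier in electronic energy above the separated molecules at B3LYP-D3(BJ)/def2-SVP in the gas phase in the series.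

Let us take one quantity at a time, beginning with the energy of the whole step. What does each member release on going from the separate molecules to its ring? The pentafluorophenyl member comes out with a reaction energy of -30.0 kcal/mol in electronic energy between the separate, relaxed molecules of the two sides at ωB97M-V/def2-TZVP//B3LYP-D3(BJ)/def2-SVP in the gas phase for the pentafluorophenyl member. Next to it we write a reaction energy of -29.4 kcal/mol in electronic energy between the separate, relaxed molecules of the two sides at ωB97M-V/def2-TZVP//B3LYP-D3(BJ)/def2-SVP in the gas phase for the oxazol-2-yl member. The third entry is a reaction energy of -30.9 kcal/mol in electronic energy between the separate, relaxed molecules of the two sides at ωB97M-V/def2-TZVP//B3LYP-D3(BJ)/def2-SVP in the gas phase for the fluoro member. The fourth is a reaction energy of -29.3 kcal/mol in electronic energy between the separate, relaxed molecules of the two sides at ωB97M-V/def2-TZVP//B3LYP-D3(BJ)/def2-SVP in the gas phase for the ethoxy member.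

Now we leave the two ends of the path and go to the saddle point itself. For that we need a vocabulary: by bond order is meant the Wiberg bond order in the IAO basis, by charge the IAO charge, at B3LYP-D3(BJ)/def2-SVP. Where on the path does the saddle point stand? In the calculation, the transition state is central in all four members.

How far has each new bond come in each member? We take the two bonds member by member. C9-C2 stands at 46% of its change in bond order at the transition state of the pentafluorophenyl member, and C3-O8 stands at 37% of its change in bond order. We go on to the oxazol-2-yl member: C9-C2 stands at 47% of its change in bond order at the transition state of the oxazol-2-yl member, and C3-O8 stands at 36% of its change in bond order. The fluoro member is next: C9-C2 stands at 46% of its change in bond order at the transition state of the fluoro member, and C3-O8 stands at 37% of its change in bond order. For the ethoxy member, C9-C2 stands at 46% of its change in bond order at the transition state of the ethoxy member, and C3-O8 stands at 38% of its change in bond order.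

A bond order is one measure of a new bond, and a distance is another. How long is the carbon-carbon contact in each optimised structure? The two ring-bearing members show a C9-C2 distance of 2.06 Å at the transition state of the pentafluorophenyl member and a C9-C2 distance of 2.04 Å at the transition state of the oxazol-2-yl member. The other pair shows a C9-C2 distance of 2.03 Å at the transition state of the fluoro member and a C9-C2 distance of 2.03 Å at the transition state of the ethoxy member.

One quantity remains on our list, the charge on the carbonyl pair, the two atoms nearest to the varied group among those that react. On the carbon, the two ring-bearing members have 0.17 e on C2 at the transition state of the pentafluorophenyl member and 0.17 e on C2 at the transition state of the oxazol-2-yl member. The other pair has 0.15 e on C2 at the transition state of the fluoro member and 0.17 e on C2 at the transition state of the ethoxy member. We finish the board with the oxygen of the carbonyl pair. The two ring-bearing members have -0.43 e on O8 at the transition state of the pentafluorophenyl member and -0.44 e on O8 at the transition state of the oxazol-2-yl member. The other pair has -0.44 e on O8 at the transition state of the fluoro member and -0.44 e on O8 at the transition state of the ethoxy member.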